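`C[C:9](=O)[O:6]/[CH:1]=[C:7](/CC#N)[C:8](C)=[O:2]>>C[C:9](=O)[O:2]/[C:8](C)=[C:7](/CC#N)[CH:1]=[O:6]`

`C[C:9](=O)[O:6]/[CH:1]=[C:7](/C(=O)C(F)(F)F)[C:8](C)=[O:2]>>C[C:9](=O)[O:2]/[C:8](C)=[C:7](/C(=O)C(F)(F)F)[CH:1]=[O:6]`

The pair shown is made of two reactions of a single class: from left to right as drawn, a 1,5-shift of an acyl group between the two oxygens of an enol ester of a 1,3-dicarbonyl compound each time.

Same in the cyanomethyl member and the trifluoroacetyl member: the atoms O6, C1, C7, C8 and O2 stand in a row, and the acyl carbon C9 bears a methyl group and a carbonyl oxygen. The left-hand side of each reaction is an enol ester with C9 on O6, and C8 is a ketone carbon carrying a methyl group. The right-hand side of each is an enol ester with C9 on O2, and C1 is an aldehyde carbon. Bonds as drawn, for both members: O2-C9 forms and O6-C9 breaks. C8-C7 rises to a double bond. C1-O6 rises to a double bond. C7-C1 drops to a single bond. O2-C8 drops to a single bond.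

The one group changed between the members stands on C7. The cyanomethyl member has a cyanomethyl group there, attached through its methylene carbon. The trifluoroacetyl member has a trifluoroacetyl group there, attached through its carbonyl carbon. The group is on C7 on the left-hand side and on the right-hand side alike. That puts it directly on an atom whose bonds change, with C1 and C8 as neighbours. It is further off from the bonds that form and break: O2 and O6 are each two bonds from C7, and C9 is three bonds from it.

What is compared throughout is the electronic reaction energy at B3LYP-D3(BJ)/def2-SVP; the same structures, those optimised in the gas phase, are used in both media; two reaction energies within 1.0 kcal/mol of each other are too close to call; otherwise the more negative one is named as the lower; both reaction energies are defined alike: the difference between the reactant and the product, each at its lowest located minimum, with the left-hand side subtracted.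

The cyanomethyl member has a reaction energy of 3.8 kcal/mol in the gas phase, the trifluoroacetyl member one of 0.6 kcal/mol: the trifluoroacetyl member is lower in reaction energy by 3.2 kcal/mol.

The cyanomethyl member's reaction energy in a conductor-like polarizable continuum model of acetonitrile amounts to 3.6 kcal/mol, the trifluoroacetyl member's to 0.5 kcal/mol; the trifluoroacetyl member's reaction energy is the lower of the two, by 3.1 kcal/mol.

The difference, the trifluoroacetyl member's reaction energy less the cyanomethyl member's, is itself a reaction energy: that of a formal exchange, the trifluoroacetyl member's reaction run forwards and the cyanomethyl member's run backwards.

Putting the conductor-like model of acetonitrile in place of the gas phase shifts the cyanomethyl member's reaction energy by -0.2 kcal/mol and the trifluoroacetyl member's by -0.1 kcal/mol; the difference was -3.2 kcal/mol and becomes -3.1 kcal/mol: a change of 0.1 kcal/mol.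

Within the class (292 counted pairs from 222 reactions), this change of medium shifts a reaction energy by 0.2 kcal/mol and the difference within a pair by 0.3 kcal/mol, median sizes; in eight pairs out of ten the difference changes by at most 0.9 kcal/mol; a lower member is named in the gas phase in 76 pairs; in the conductor-like model of acetonitrile that member stays lower in 55, gives way in none, and the call is too close in 21; that count includes this pair.

For one more pair from the class, take the difference in the conductor-like model of acetonitrile to be its value in the gas phase: within 0.9 kcal/mol of that value eight times out of ten; the ranking is kept in 55 of 76 ranked pairs; for a single reaction energy the median shift, 0.2 kcal/mol, is not above the 0.3 kcal/mol by which a difference changes; the counts compare one setting with the other and give no verdict on the continuum model.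

Held against that rule, this pair's difference changes by 0.1 kcal/mol, within the rule's 0.9 kcal/mol; the trifluoroacetyl member stays the lower member, in the gas phase and in the conductor-like model of acetonitrile.

How often such an estimate holds was counted on some computed cases of the class; for further cases it may hold less often.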